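What does the eye land on in `C[O:1][C@@H:2](N)/[C:8](N)=[CH:3]\C>>C[O:1][C@@H:3](C)/[C:8](N)=[CH:2]/N`? The forecaster thought at once of a methoxy group changing its carbon within a three-carbon unit. The drawn structures say this much: in the reactant `C/[CH:3]=[C:8](/N)[C@H:2](N)[O:1]C` the oxygen O1 is bonded to C2, a carbon that also bears an amino group; in the product `C[O:1][C@@H:3](C)/[C:8](N)=[CH:2]/N` it is bonded to C3, the carbon that bears a methyl group. C2-O1 breaks and C3-O1 forms. Between the two carbons stands C8, with an amino group of its own, and the reacting atoms O1, C2, C8 and C3 make a ring of four atoms at the saddle point.

What did the forecaster need to decide before naming any number? The forecaster judged that a purely cyclic shift of this kind should be electronically disfavoured. It reasoned that the transition state would therefore be strongly polarised, with the methoxy oxygen bridging a cation-like three-carbon unit. The forecaster argued that the amino group on C2 would steady positive charge at the carbon giving up oxygen, and that the amino group on C8 would spread that charge over the whole unit; the second claim is probably mistaken, since a group on the middle carbon of an allyl cation cannot take up the charge by resonance. The forecaster thought that the gains and costs on the two sides would roughly balance, so it expected a central transition state. Both carbon-oxygen distances were expected to be long, and the forecaster guessed that the contact to C3 would be the longer one. The forecaster reasoned that a shift with a bridging oxygen should stay costly even with such support, and it guessed the barrier on those grounds.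

Where is the oxygen at the saddle point? The geometry shows 2.45 Å for C2-O1 and 2.36 Å for C3-O1 at the transition state. The guess that the contact to C3 would be the longer one did not hold. How much bonding do those distances carry? A convention is needed to answer: the charges are IAO charges and the bond orders are of Wiberg's kind, in the IAO basis, at B3LYP-D3(BJ)/def2-SVP on the data set's geometries. The calculation gives a bond order of 0.22 for C2-O1 at the transition state and a bond order of 0.25 for C3-O1. For the carbon frame it gives a bond order of 1.27 for C8-C2 and a bond order of 1.53 for C3-C8. How far has each oxygen bond come? On the two shares: C2-O1 stands at 78% of its change in bond order, and C3-O1 stands at 25% of its change in bond order. On their mean: on average the two forming and breaking bonds stand at 52% of their change in bond order. Is the picture polarised? The calculation finds a charge of -0.67 e on O1, beside a charge of 0.09 e on C2 and a charge of -0.01 e on C3.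

How high is the climb? A word on conventions comes before any energy: what follows is electronic energy at B3LYP-D3/TZVP in the gas phase wherever nothing else is named, with each barrier counted from the reactant as the data set optimised it on its own. Bond orders and charges are ours, at B3LYP-D3(BJ)/def2-SVP on the geometries of the RGD1 data set; the energies are that set's own, at B3LYP-D3/TZVP; the set assigned the saddle point to this reaction with a trained classifier, and it reports no path followed from it at a DFT level. The data set lists this step in the opposite direction: the side told here as the reactant is the one that it lists as the product, and the barrier told here is counted from the data set's own energies of the saddle point and of that side. The calculation gives a 45.9 kcal/mol barrier in electronic energy at B3LYP-D3/TZVP in the gas phase (above the reactant as the data set optimised it on its own). What of the balance between the two sides? It gives a reaction energy in electronic energy at B3LYP-D3/TZVP in the gas phase (between the molecules of the two sides, each as the data set optimised it on its own) that comes to -4.1 kcal/mol. The way back shows a 50.1 kcal/mol reverse barrier in electronic energy at B3LYP-D3/TZVP in the gas phase (above the product as the data set optimised it on its own).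

Now the verdicts, item by item. On the breaking bond: the blind forecast of 2.05 Å for C2-O1 at the transition state was 0.40 Å too short. On the forming bond: the forecast of 2.20 Å for C3-O1 was 0.16 Å too short. On the position of the saddle point: the blind forecast that the transition state would be central holds: this is a central transition state. On the barrier: the blind forecast of 35.0 kcal/mol for the barrier in electronic energy at B3LYP-D3/TZVP in the gas phase (above the reactant as the data set optimised it on its own) was 10.9 kcal/mol too low.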